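How does this ether rearrange, and how high is its barrier in different surroundings?

Let us start with the drawing: `CC(C)O/[CH:8]=[CH:5]\[O:3][CH2:4][CH:1]=[CH2:2]>>CC(C)O[C@H:8]([CH2:2][CH:1]=[CH2:4])[CH:5]=[O:3]`. On the left, C8 carries one hydrogen and the isopropoxy group, attached through its oxygen, and it is doubly bonded to C5. C5 carries one hydrogen and O3, and as drawn the isopropoxy oxygen and O3 stand on the same side of that double bond. O3 links this alkene to an allyl group: C4 is the methylene next to O3, C1 is the inner alkene carbon, and C2 is the methylene end.

Now walk along the chain from one end to the other: C8, C5, O3, C4, C1, C2. That makes six atoms, with a double bond at each end and the single bond O3-C4 in the middle. Take your time over the two ends, C8 and C2. On the right of the arrow they are bonded, and O3 has lost its link to C4. So C8-C2 forms and O3-C4 breaks. The four bonds between them change order: C5-O3 rises to a double bond, C4-C1 rises to a double bond, C8-C5 drops to a single bond, and C1-C2 drops to a single bond.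

Read the product the same way. C5 and O3 are now an aldehyde group. C8 bears four different groups: hydrogen, the isopropoxy oxygen, C5 and C2. C2 is a methylene joined to C1, and C1 is doubly bonded to C4, which has become the methylene end of the new alkene. The allyl group has thus passed from O3 to C8, joined through its other end. The isopropoxy group stays on C8 throughout. In the calculation, the transition state has the reacting atoms in a ring of six atoms, in the shape of a boat.

Each number in a solvent rests on single points at the gas-phase geometries, in electronic energy at B3LYP-D3(BJ)/def2-SVP, and is set against the gas phase; the barrier is counted from the minimum at the reactant end of the path; up to 0.5 kcal/mol counts as about the same. The calculation gives this step a barrier of 26.3 kcal/mol in the gas phase. In acetonitrile the conductor-like model lowers the barrier by 0.8 kcal/mol and SMD lowers it by 0.6 kcal/mol. In toluene the conductor-like model lowers the barrier by 0.5 kcal/mol and SMD lowers it by 0.6 kcal/mol: the first counts as about the same as in the gas phase. Acetonitrile and toluene leave the barrier about where the other does, 0.3 kcal/mol apart, both in the conductor-like model. Charges are IAO charges. The labelled atoms are C8, C5, O3, C4, C1 and C2 as drawn: at them C8-C2 forms, O3-C4 breaks, C5-O3 rises to a double bond, C4-C1 rises to a double bond, C8-C5 drops to a single bond, and C1-C2 drops to a single bond. Signs aside, the labelled atoms bear 0.30 e more charge at the transition state than at the reactant end of the path. Take 100 steps computed alike whose labelled atoms bear over 0.10 e more charge, signs aside, at the transition state: acetonitrile in the conductor-like model lowers the barrier in 64 of them, leaves it about the same in 21 and raises it in 15; this step is among the 64 with the lower barrier; in SMD acetonitrile lowers this step's barrier. With the geometries unchanged, a better level, ωB97M-V/def2-TZVP, gives this step a gas-phase barrier of 34.4 kcal/mol.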